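A: The bonds to make and break stand in `O=c1[nH][c:8]([c:2](Cc2ccccc2)c(c1C#N)C)[O-:7].C[CH2:6][Br:9]>>C[CH2:6][O:7][c:8]1[c:2](c(c(c([nH]1)=O)C#N)C)Cc1ccccc1.[Br-:9]`: O7-C6 forms and C6-Br9 breaks.

B: Where do those atoms sit?

A: The ring of the substrate has six atoms, one of them nitrogen. O7 carries the negative charge and sits on the ring carbon C8, beside C2, which bears the benzyl group. C6 is the methylene carbon of the bromoethane, bonded to Br9. In the products, O7 bears the ethyl group and Br9 stands alone as bromide. In kind, the step is a substitution of halide by an aryloxide.

B: How high is the barrier of this step? And is one number the whole answer, or does the figure depend on the kind of energy and on where the count begins?

A: Let us fix the terms. For this discussion, barriers count from the separate molecules, in gas-phase electronic energy, except where stated. A neural network potential named OrbMol v2 yielded energies and coordinates. In these terms the saddle point has a 17.0 kcal/mol barrier above the separated molecules, in electronic energy. The path was followed from a single starting conformer.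

B: That is the bare electronic number. What does free energy do to it?

A: Free energy (low modes after Grimme, 298 K, 1 atm) instead of electronic energy lifts the barrier measured from the separate molecules by 12.0 kcal/mol.

B: What does the treatment of low modes after Grimme do?

A: It places the entropy of each vibration between that of a harmonic oscillator and that of a free rotor, the softer vibrations lying closer to the rotor, while zero-point energy and enthalpy stay harmonic.

B: And the barrier on that footing?

A: The saddle point then has a 29.0 kcal/mol barrier above the separate molecules, in free energy.

B: Now the zero of the count. Which other minimum is on offer for two partners?

A: The two partners in contact offer one. From the two partners' complex the electronic barrier is 8.2 kcal/mol higher than from the isolated molecules. For the same saddle point the calculation finds a 25.2 kcal/mol barrier above the two partners' complex, in electronic energy.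

B: And in free energy on that zero?

A: Here the saddle point has a 25.6 kcal/mol barrier above the complex of the two partners, in free energy. The potential imitates ωB97M-V/def2-TZVPD.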